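In `[CH:5]#[N+:4][S-:7].N#CC[N:3]=[CH2:2]>>N#CC[N:3]1[S:7][N:4]=[CH:5][CH2:2]1`, one hydrogen sits on C5, a methylene group carrying a cyano group sits on N3, and C2 is a methylene end. The step drawn here, read from left to right, is a 1,3-dipolar cycloaddition of a nitrile sulfide to an imine. This way round is one of two ways in which these two partners could add; calculation alone does not settle which way such partners take in an experiment. The left side holds two molecules. The nitrile sulfide `[CH:5]#[N+:4][S-:7]` is a chain of three heavy atoms, C5, N4 and S7, drawn with a triple bond between C5 and N4, a formal positive charge on N4 and a formal negative charge on S7. The imine `[CH2:2]=[N:3]CC#N` is drawn with a double bond between N3 and C2. The right side holds one molecule, `N#CC[N:3]1[CH2:2][CH:5]=[N:4][S:7]1`, with a five-membered ring of N3, S7, N4, C5 and C2. Two bonds form: the new bond C5-C2 joins the two carbon ends, and the new bond S7-N3 joins the sulfur to the imine nitrogen. C5-N4 drops to a double bond, and C2-N3 drops to a single bond. The product is drawn with formal charges on none of its atoms. For both reaction energies the reactant side's energy is taken off the product side's: a difference between the separate, relaxed molecules of the two sides; energies, geometries and harmonic frequencies alike come from B3LYP-D3(BJ)/def2-SVP, gas phase; in this class two molecules become one; free energies are for ideal gases at 298.15 K, each species at 1 atm. The electronic reaction energy of this step, -31.9 kcal/mol, becomes -15.8 kcal/mol in free energy: the correction amounts to +16.1 kcal/mol. Two molecules end as one, so free motion has turned into vibration: the entropy term alone comes to +13.1 kcal/mol; zero-point energy and thermal enthalpy make up the other +3.0 kcal/mol of the correction. For the 22,021 computed steps of whatever class in which two molecules become one, the largest with 28 non-hydrogen atoms, the corrections have their median at +18.1 kcal/mol; +16.1 kcal/mol to +19.7 kcal/mol holds four in five; so a step of no known class is estimated by its electronic reaction energy plus 18.1 kcal/mol, with 2.0 kcal/mol as the margin. That margin comes from the classes counted, most of them cycloadditions, and does not hold for every class: many steps that join two molecules add only about 15 kcal/mol. In this class by itself 69 steps are counted: a median correction of +17.5 kcal/mol, with four in five from +15.9 kcal/mol to +18.8 kcal/mol; this step lies inside that range. Knowing the class sharpens the estimate: add 17.5 kcal/mol to the electronic reaction energy of a further step to reach the one in free energy, margin 1.6 kcal/mol, that range's farthest reach from its median; both margins are on the correction between the two kinds of energy, neither on the level's own error. Here the rule by the count of molecules yields -13.8 kcal/mol and the calculation -15.8 kcal/mol: a gap of 2.0 kcal/mol, inside that rule's margin of 2.0 kcal/mol. The class's rule yields -31.9 kcal/mol plus 17.5 kcal/mol, that is -14.4 kcal/mol, and leaves 1.4 kcal/mol to the computed -15.8 kcal/mol: inside the class's margin of 1.6 kcal/mol; on this step the class's rule is the closer of the two. This step's electronic reaction energy is better taken from ωB97M-V/def2-TZVP, which on the same geometries gives -39.7 kcal/mol.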